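`[H]/[N:9]=[N:7]/[C:1](C)(C)[C:8](=O)OC`

The ring in which the bonds change has four atoms at the saddle point, C1, C8, N9 and N7, and the step is drawn as `[H]/[N:9]=[N:7]/[C:1](C)(C)[C:8](=O)OC>>CO[C:8](=O)[NH:9][N:7]=[C:1](C)C`. In this step a carbon-nitrogen bond forms, a carbon-carbon bond breaks, a carbon-nitrogen single bond becomes a double bond and a nitrogen-nitrogen double bond becomes a single bond; the steps of its class, steps that start from one molecule, taken from a public data set and computed anew, all share this pattern of bonds between the same elements. In the steps of one class the same bonds change and the same ones share an atom; the members have at most 10 non-hydrogen atoms.

What is the reactant? It is one open-chain molecule with a double bond between N7 and N9. N9 stands at the end of that unit and bears one hydrogen. N7 bears no hydrogen and is bonded to C1. C1 carries two methyl groups and C8, and no hydrogen. C8 is the carbonyl carbon of a methyl ester group, with its doubly bonded oxygen and its methoxy group.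

How do the reacting atoms lie as drawn? In the reactant the four atoms form an open chain, C8, C1, N7, N9, and the two ends of that chain are the atoms of the new bond.

Which bonds change? C8-C1 breaks and N9-C8 forms. C1-N7 rises to a double bond and N9-N7 drops to a single bond.

What is new in the product? It is again one open-chain molecule, in which N9 bears a hydrogen and the ester carbonyl carbon, and the only substituents of C1 beyond N7 are the two methyl groups.

Measured from the minimum at the reactant end of the path, the two barriers share one level, B3LYP-D3(BJ)/def2-SVP, which also gave geometries and harmonic frequencies; the gas counts as ideal, 1 atm, 298.15 K; in this class one molecule passes through the saddle point. To the electronic barrier are added the changes in zero-point energy and thermal enthalpy and the entropy term, which is minus the temperature times the change in entropy. This step has an electronic barrier of 57.6 kcal/mol; in free energy it stands at 56.0 kcal/mol: a correction of -1.6 kcal/mol. 31 of this class's steps give a median correction of -1.6 kcal/mol; their middle four fifths span -2.7 kcal/mol to -0.6 kcal/mol; the step told here lies inside that range. A margin of 1.1 kcal/mol around the electronic barrier less 1.6 kcal/mol took in at least four in five of these steps: keep it for a further step. Here: 56.0 kcal/mol with the median correction, 56.0 kcal/mol by the calculation: 0.0 kcal/mol apart, inside the margin.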